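`C/[C:6]([O-])=[N+:4](/N=[NH2+])[NH-:8]`

Let us draw the ring in which the bonds change: C6, N4 and N8, three atoms, and that triangle exists only at the saddle point. We start from `C/[C:6]([O-])=[N+:4](/N=[NH2+])[NH-:8]`. Here C6 carries the methyl group and the negatively charged oxygen, and it is double-bonded to the positively charged N4. N4 in turn holds two further nitrogens: the anionic N8 and the nitrogen that leads on to the cationic terminal amino end. The product is `C[C:6](=O)[NH:8]/[N:4]=N/N`. Reading one drawing against the other, the acetyl carbon has moved from one nitrogen to its neighbour. N8-C6 forms, and C6-N4 breaks. The oxygen ends as a carbonyl oxygen, and N4 ends double-bonded to the next nitrogen of the chain, whose double bond to the terminal amino nitrogen drops to a single bond. All formal charges of the starting structure are gone in the product as drawn.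

So much we read from the whiteboard. What we ask next is how high the saddle point of this shift lies, and what the step gives back on the product side. Here we fix our convention: barriers are counted from the minimum at the reactant end of the path; unless something else is named they are given in electronic energy, in the gas phase, at B3LYP-D3(BJ)/def2-SVP.

With the geometries optimised there, the climb comes out as a 21.2 kcal/mol barrier in electronic energy above the minimum at the reactant end of the path at B3LYP-D3(BJ)/def2-SVP in the gas phase. Across the whole step we find a -40.9 kcal/mol reaction energy in electronic energy between the minima at the two ends of the path at B3LYP-D3(BJ)/def2-SVP in the gas phase.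

Now the question that interests us today: how much does the barrier move when we keep these structures and change only the level? We begin with the closest relative, the same level with its dispersion term taken off, and obtain a 20.2 kcal/mol barrier in electronic energy above the minimum at the reactant end of the path at B3LYP/def2-SVP//B3LYP-D3(BJ)/def2-SVP in the gas phase. Put as a shift, at B3LYP-D3(BJ)/def2-SVP, in electronic energy, the D3(BJ) dispersion term moves the barrier, counted from the minimum at the reactant end of the path, by 1.0 kcal/mol, which counts as about the same.

Next on the board is the single point that yields a 22.2 kcal/mol barrier in electronic energy above the minimum at the reactant end of the path at M06-2X/def2-TZVP//B3LYP-D3(BJ)/def2-SVP in the gas phase. Against our home level, going from B3LYP-D3(BJ)/def2-SVP to M06-2X/def2-TZVP//B3LYP-D3(BJ)/def2-SVP, in electronic energy in the gas phase, moves the barrier, counted from the minimum at the reactant end of the path, by 1.0 kcal/mol, which counts as about the same. Its companion for the whole step is a -41.2 kcal/mol reaction energy in electronic energy between the minima at the two ends of the path at M06-2X/def2-TZVP//B3LYP-D3(BJ)/def2-SVP in the gas phase.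

One level remains, and for the step as a whole it returns a -40.5 kcal/mol reaction energy in electronic energy between the minima at the two ends of the path at ωB97M-V/def2-TZVP//B3LYP-D3(BJ)/def2-SVP in the gas phase. For the climb we write down a 23.0 kcal/mol barrier in electronic energy above the minimum at the reactant end of the path at ωB97M-V/def2-TZVP//B3LYP-D3(BJ)/def2-SVP in the gas phase. And how does that compare with where we started? In the calculation, going from B3LYP-D3(BJ)/def2-SVP to ωB97M-V/def2-TZVP//B3LYP-D3(BJ)/def2-SVP, in electronic energy in the gas phase, raises the barrier, counted from the minimum at the reactant end of the path, by 1.8 kcal/mol.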